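The forecaster's first thought on seeing `CC(C)[C@@H]1[C@@H](C)[C@@H:3]2[CH:1]=[N:4][C@@:8]1(C)[N:5]=[N:9]2>>CC(C)[C@@H]1[C@@H](C)[CH:3]=[CH:1][N:4]=[C:8]1C.[N:9]#[N:5]` went to the dinitrogen on the right of the arrow. The step drawn here, read from left to right, is a retro-Diels-Alder loss of dinitrogen from the bicyclic adduct of an azine and an alkene. In the drawing, C8 carries a methyl group and is bonded to N4, to N5 and to the ring carbon that bears the isopropyl group. C3 carries a hydrogen and is bonded to N9, to C1 and to the ring carbon that bears the other methyl group. The bonds C8-N5 and N9-C3 break, and N5 and N9 leave as one molecule.

The forecaster reasoned that these two breaking bonds would be unequal. It argued that the lone pair on N4 would stabilize the electron deficiency developing at C8 as C8-N5 stretched. At C3 the forecaster expected allyl-type delocalization over C3, C1 and N4 as N9 left. The forecaster judged that delocalization to be weaker than the direct help from the lone pair on N4. The forecaster concluded that C8-N5 would be considerably longer than N9-C3 at the transition state.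

The forecaster assumed that the departing small molecule and new conjugation between the C1-C3 double bond and the N4-C8 imine would supply a large driving force. The forecaster reasoned that this driving force would pull the transition state toward the reactant side in geometry. It reasoned that the need to stretch two sigma bonds would push the other way on the barrier. The forecaster guessed a figure for the barrier from that balance. The forecaster pictured the two bonds as moderately stretched and the nitrogen-nitrogen bond as still far from triple, and it concluded that the transition state would be central.

Next come the energies. The level is B3LYP-D3(BJ)/def2-SVP in the gas phase and the energies are given in electronic energy, unless something else is named; a barrier is counted from the minimum at the reactant end of the path. For the climb from the bicyclic reactant the calculation gives a barrier of 6.9 kcal/mol in electronic energy above the minimum at the reactant end of the path at B3LYP-D3(BJ)/def2-SVP in the gas phase. The blind forecast of 29.0 kcal/mol for the barrier in electronic energy above the minimum at the reactant end of the path at B3LYP-D3(BJ)/def2-SVP in the gas phase came out 22.1 kcal/mol too high. Across the whole step the computed balance is a reaction energy in electronic energy between the minima at the two ends of the path at B3LYP-D3(BJ)/def2-SVP in the gas phase that comes to -33.7 kcal/mol.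

Now the geometry of the breaking bonds. The optimised reactant has C8-N5 at 1.52 Å at the reactant end of the path, and the saddle point has C8-N5 at 1.82 Å at the transition state. The forecast of 2.15 Å for C8-N5 came out 0.33 Å too long. The other breaking bond appears in the reactant as N9-C3 at 1.51 Å at the reactant end of the path and at the saddle point as N9-C3 at 1.84 Å at the transition state. The forecast of 1.95 Å for N9-C3 came out 0.11 Å too long, which counts as a hit.

The bond orders give a second view of the same structure. The bond orders are of Wiberg's kind, in the IAO basis and the charges are IAO charges. The saddle point shows C8-N5 with a bond order of 0.56 at the transition state and N9-C3 with a bond order of 0.57. The two departing nitrogens have N5-N9 with a bond order of 2.33. The carbon and nitrogen atoms that stay in the ring show C8-N4 with a bond order of 1.25, C3-C1 with a bond order of 1.24 and C1-N4 with a bond order of 1.58.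

How far have the two breaking bonds come along the path? C8-N5 stands at 38% of its change in bond order, and N9-C3 stands at 39% of its change in bond order. N9-C3 and C8-N5 are about equally far along at the transition state, and along the path N9-C3 and C8-N5 change together. Along the path the bonds change in one stage. The blind forecast that the transition state would be central does not hold: the saddle point is early.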